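`CC(C)[C:9]#[CH:8].Cl[B:6](Cl)[Cl:2]`

Which groups sit at the reacting atoms? On the alkyne, C9 bears an isopropyl group, and C8, the terminal carbon, bears one hydrogen. On the other molecule, boron trichloride, B6 bears three chlorine atoms, Cl2 among them. The reaction as drawn is `CC(C)[C:9]#[CH:8].Cl[B:6](Cl)[Cl:2]>>CC(C)/[C:9](=[CH:8]/[Cl:2])[B:6](Cl)Cl`.

The step drawn here, read from left to right, is a haloboration of an alkyne, boron and the halogen adding to one side over four centres.

What stands on the product side? One molecule, an alkenyl dichloroborane. In it C9 bears the isopropyl group and B6, and C8 bears Cl2 and the hydrogen. B6 has C9 and two chlorine atoms as its three neighbours.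

Which bonds are new, and which are gone? C9-B6 forms, and C8-Cl2 forms. B6-Cl2 breaks: Cl2 passes from boron to C8. C9-C8, a triple bond in the alkyne, is a double bond in the product.

The two levels differ in how the energy is computed, not in the structures: the geometries are those of B3LYP-D3(BJ)/def2-SVP; the comparison is of electronic energies in the gas phase; reaction energies are differences between the separate, relaxed molecules of the two sides. From B3LYP-D3(BJ)/def2-SVP to ωB97M-V/def2-TZVP this step's reaction energy goes from -18.8 kcal/mol to -15.0 kcal/mol: a shift of +3.8 kcal/mol. In this class, with 62 steps counted, the median shift is +3.8 kcal/mol, with eight of ten between +2.6 kcal/mol and +4.3 kcal/mol; this step, one of those counted, lies inside that span. Given a further step of the class, the reaction energy at ωB97M-V/def2-TZVP is estimated as the one at B3LYP-D3(BJ)/def2-SVP plus 3.8 kcal/mol, usually to within 1.2 kcal/mol, that span's farthest reach from its median; such a margin covers the move from one level to the other and says nothing of the error left at the second. On this step -18.8 kcal/mol plus 3.8 kcal/mol gives -15.0 kcal/mol, which is the value computed at ωB97M-V/def2-TZVP to the tenth.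

How often such an estimate holds was counted on some computed cases of the class; for further cases it may hold less often.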